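In `[H]/N=[CH:9]/[NH:6]N(C)ON>>CN(ON)[N:6]=[C:9]=N.[H][H]`, which bonds have to change, and how high is the barrier?

One bond has to be made, H6-H9, and two have to be broken, C9-H9 and N6-H6. The steps of its class are taken from two public data sets and computed anew: those in which the same pattern of bonds between the same elements forms, breaks and changes in order. Now let us go through the structures slowly. The reactant, `[H]/N=[CH:9]/[NH:6]N(C)ON`, is an open chain with an amidine unit at one end. C9 carries H9, a double bond to an unlabelled nitrogen that bears one hydrogen of its own, and a single bond to N6. N6 carries H6, and its third bond goes to another nitrogen. That nitrogen holds a methyl group and an oxygen, and the oxygen leads on to a terminal amino group. So the two hydrogens that leave sit on neighbouring atoms, one on the carbon and one on the nitrogen, and C9 and N6 are bonded to each other as drawn. No second molecule takes part on the left of the arrow: the two hydrogens pair up with each other. At the saddle point the reacting atoms form a ring of four atoms: C9, H9, H6 and N6. On the right of the arrow, H9 and H6 stand as a hydrogen molecule, `[H][H]`. The other product, `CN([N:6]=[C:9]=N)ON`, is a carbodiimide: N6-C9 rises to a double bond, C9 now holds two double bonds and bears no hydrogen, and N6 bears no hydrogen either. The methyl group, the oxygen and the amino group stand on the chain unchanged, and the terminal nitrogen on C9 keeps its hydrogen.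

Both barriers are electronic energies in the gas phase, counted from the minimum at the reactant end of the path, on geometries from B3LYP-D3(BJ)/def2-SVP. This step's barrier is 84.5 kcal/mol at B3LYP/def2-SVP and 84.1 kcal/mol at B3LYP-D3(BJ)/def2-SVP: it moves by -0.4 kcal/mol. The class's own record, 52 steps computed alike: a median move of -0.4 kcal/mol, eight of ten from -0.8 kcal/mol to -0.1 kcal/mol: this step lies inside that span. The class's median move, -0.4 kcal/mol, is small: what counts on a next step of this class computed alike is the allowance: the barrier at B3LYP/def2-SVP with the median added came within 0.4 kcal/mol of the barrier at B3LYP-D3(BJ)/def2-SVP in eight of ten or more of these steps. For this step too the sum came within the allowance: 84.1 kcal/mol, 0.0 kcal/mol from its barrier at B3LYP-D3(BJ)/def2-SVP; with nothing added the two barriers lie 0.4 kcal/mol apart; this step is itself among the 52 steps counted.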